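`[CH:3]#[N+:1][O-:4].FC(F)(F)/[N:5]=[CH:8]/c1ccccc1>>FC(F)(F)[N:5]1[CH:3]=[N:1][O:4][C@H:8]1c1ccccc1`

`FC(F)(F)[C:3]#[N+:1][O-:4].FC(F)(F)/[N:5]=[CH:8]/c1ccccc1>>FC(F)(F)[C:3]1=[N:1][O:4][C@H:8](c2ccccc2)[N:5]1C(F)(F)F`

Each of the two reactions drawn here, read from left to right, is a 1,3-dipolar cycloaddition of a nitrile oxide to an imine.

The imine is the same in the hydrogen member and the trifluoromethyl member: N5 carries a trifluoromethyl group and is joined by a double bond to C8, which carries a hydrogen atom and a phenyl ring. The core of the nitrile oxide is also common to both: a chain of three atoms in which C3 is triply bonded to N1, and N1, with a formal positive charge, is singly bonded to O4, with a formal negative charge. The bond changes are shared as well. Two bonds form, C3-N5 and O4-C8, joining the two ends of the chain to the two atoms of the imine double bond. N5-C8 drops to a single bond, and C3-N1, drawn triple in the nitrile oxide, is drawn double in the product. No bond between two atoms breaks as drawn.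

The one group that is changed stands on C3: a hydrogen atom in the hydrogen member, a trifluoromethyl group in the trifluoromethyl member. C3 is itself a reacting atom, the carbon end of the new bond C3-N5. Each product is a neutral five-membered ring running C3, N1, O4, C8, N5, with C8 drawn as a stereocentre bearing the phenyl ring and the group on C3 still in place.

The numbers compared are electronic energies at B3LYP-D3(BJ)/def2-SVP; the energies in both media rest on the geometries optimised in the gas phase; which barrier is the lower is said only for gaps over 1.0 kcal/mol; both members' barriers are counted from the separated molecules.

For the hydrogen member the barrier in the gas phase is 9.5 kcal/mol, for the trifluoromethyl member it is 6.3 kcal/mol; between the two lies a gap of 3.2 kcal/mol, the trifluoromethyl member being the lower.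

In a conductor-like polarizable continuum model of acetonitrile the barrier is 12.1 kcal/mol for the hydrogen member and 8.2 kcal/mol for the trifluoromethyl member; the trifluoromethyl member's is the lower by 3.9 kcal/mol.

From the gas phase to the conductor-like model of acetonitrile the hydrogen member's barrier moves by +2.6 kcal/mol and the trifluoromethyl member's by +1.9 kcal/mol; the gap between the two, counted as the trifluoromethyl member's barrier less the hydrogen member's, changes from -3.2 kcal/mol to -3.9 kcal/mol, by 0.7 kcal/mol.

For the 67 pairs counted in this class, which 59 reactions make up, a gap moves by 0.4 kcal/mol in the median where a barrier moves by 2.5 kcal/mol (sizes alone), and by 1.6 kcal/mol or less in eight pairs of ten; of the 56 pairs whose gap is called in the gas phase, the order in the conductor-like model of acetonitrile is the same in 51, the reverse in none and too close to call in 5; the count takes in this pair too.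

Should a further pair of this class come up, the gap in the conductor-like model of acetonitrile is usually found within 1.6 kcal/mol of the gap in the gas phase; the barriers themselves move at least twice as far: 2.5 kcal/mol in the median against 0.4 kcal/mol; none of these numbers says how accurate the continuum model is.

Here the gap moves by 0.7 kcal/mol, which is within the allowance of 1.6 kcal/mol; the order of the two holds, with the trifluoromethyl member the lower in the gas phase as in the conductor-like model of acetonitrile.

How often such an estimate holds was counted on some computed cases of the class; for further cases it may hold less often.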